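The forecaster thought first of a four-centre union of two double bonds. In `C[C:6](C[N:7]=[C:1](O)O)=[O:8]` the ketone pair C6 and O8 and the imine pair N7 and C1 are joined through one methylene group, which links C6 to N7. The product `C[C:6]12C[N:7]1[C:1](O)(O)[O:8]2` contains a three-membered ring and a four-membered ring that share the new C6-N7 bond. C1-O8 forms as well. C1 carries two hydroxyl groups and C6 a methyl group.

The forecaster reasoned that a thermal closure of this kind would be poorly allowed. It reasoned further that two small rings made in one event would place the product well above the reactant in energy. The forecaster argued that two pi bonds would be given up with nothing to compensate, which is mistaken in that two sigma bonds form in their place. The barrier was therefore expected to be very high, and the transition state was expected to be late. The forecaster judged N7 with its lone pair to be the best nucleophile present, while it thought C6 only a moderate electrophile. The methylene link was thought to keep C6 and N7 close from the outset, so both forming bonds should be advanced at the saddle point. Both distances were expected to lie near their final single-bond values.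

The geometry comes before any energy. The optimised saddle point, whose reacting atoms form a ring of four, has a C6-N7 distance of 1.69 Å at the transition state, against a C6-N7 distance of 1.48 Å at the product end of the path. The blind forecast of 1.85 Å for C6-N7 at the transition state was 0.16 Å too long. For the other closing contact the same structure shows a C1-O8 distance of 1.93 Å, to be set beside a C1-O8 distance of 1.45 Å at the product end of the path. On that contact, the blind forecast of 1.80 Å for C1-O8 at the transition state was 0.13 Å too short, which counts as a hit. The vibrational analysis yields a single imaginary frequency of 717i cm-1, and within that mode C1-O8 makes up 67% of the stretching of the two forming bonds in the imaginary mode.

The height of the saddle point needs a convention: unless something else is named, an energy here is an electronic energy at ωB97M-V/def2-TZVP on geometries from B3LYP-D3(BJ)/def2-SVP in the gas phase, and a barrier is counted from the minimum at the reactant end of the path. The calculation finds a 57.6 kcal/mol barrier in electronic energy above the minimum at the reactant end of the path at ωB97M-V/def2-TZVP//B3LYP-D3(BJ)/def2-SVP in the gas phase. As to this height, the blind forecast of 55.0 kcal/mol for the barrier in electronic energy above the minimum at the reactant end of the path at ωB97M-V/def2-TZVP//B3LYP-D3(BJ)/def2-SVP in the gas phase was 2.6 kcal/mol too low. The product end of the path corresponds to a reaction energy in electronic energy between the minima at the two ends of the path at ωB97M-V/def2-TZVP//B3LYP-D3(BJ)/def2-SVP in the gas phase that comes to 36.9 kcal/mol.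

What remains is how far the bonding has changed at the saddle point, and here the bond orders are of Wiberg's kind, in the IAO basis and the charges are IAO charges, at B3LYP-D3(BJ)/def2-SVP. By this count C6-N7 has made 65% of its change in bond order at the transition state, and C1-O8 has made 39% of its change in bond order. The other two sides of the four-atom ring show a C6-O8 bond order of 1.21 and a C1-N7 bond order of 1.15. For the pair of new bonds, the two forming bonds have made 52% of their change in bond order on average. Regarding the place of the saddle point along the path, the blind forecast that the transition state would be late does not hold: the saddle point is central.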